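The step as drawn is `C[n:4]1[n:6][n:8][c:9](C(F)(F)F)[n:7]1>>C[N-:4][N+:7]#[C:9]C(F)(F)F.[N:6]#[N:8]`: a methyl group sits on N4 and a trifluoromethyl group on C9, and N7 lies between these two substituted ring atoms. The step drawn here, read from left to right, is a loss of dinitrogen from a 2-substituted tetrazole to a nitrile imine. The reactant, `C[n:4]1[n:6][n:8][c:9](C(F)(F)F)[n:7]1`, is a five-membered ring of four nitrogen atoms and one carbon atom. Its connectivity runs from N4 to N6, from N6 to N8, from N8 to C9, from C9 to N7 and from N7 back to N4. N6, N7 and N8 carry no substituent. Two ring bonds are gone on the product side: C9-N8 and N4-N6. Their loss divides the ring into two separate molecules, and no new bond appears between atoms that were apart in the ring. One product, `[N:6]#[N:8]`, is dinitrogen, made up of N6 and N8 joined by a triple bond. The other, `C[N-:4][N+:7]#[C:9]C(F)(F)F`, is the nitrile imine, an open chain of C9, N7 and N4. In it a triple bond joins C9 to N7, N7 carries a formal positive charge, and a single bond joins N7 to N4, which carries a formal negative charge. Neither the reactant nor dinitrogen bears a formal charge. A reaction energy is the difference between the separate, relaxed molecules of the two sides; one set of geometries, optimised at B3LYP-D3(BJ)/def2-SVP, serves both levels; all energies are electronic energies in the gas phase. At B3LYP/def2-SVP this step's reaction energy is 23.1 kcal/mol; at B3LYP-D3(BJ)/def2-SVP it is 26.4 kcal/mol: a shift of +3.3 kcal/mol. Within the class, over 274 counted steps, the median shift is +3.6 kcal/mol, with eight of ten between +2.9 kcal/mol and +4.3 kcal/mol; this step, one of those counted, lies inside that span. As to a further step of the class, add 3.6 kcal/mol to its reaction energy at B3LYP/def2-SVP to estimate the one at B3LYP-D3(BJ)/def2-SVP, with a margin of 0.7 kcal/mol, that span's farthest reach from its median; it is the shift's spread that the margin measures: how near either level comes to the true value is another matter. Worked on this step, 23.1 kcal/mol plus 3.6 kcal/mol makes 26.7 kcal/mol; the calculation at B3LYP-D3(BJ)/def2-SVP has 26.4 kcal/mol, a gap of 0.3 kcal/mol, inside the margin.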